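`c1ccc([CH:9]=[N+:7]=[N-:2])cc1.NC(=O)[CH:6]=[CH2:1]`

Notes to self on the ring that closes here. The reacting atoms form a ring of five: C9, N7 and N2 come from the diazo compound `c1ccc([CH:9]=[N+:7]=[N-:2])cc1`, and C6 and C1 come from the acrylamide `NC(=O)[CH:6]=[CH2:1]`. C9 carries the phenyl group and sits at one end of the three-atom unit, with the formally negative N2 at the other end and the formally positive N7 in the middle. In the alkene, C6 carries the amide group and C1 is the methylene end.

Written out, the whole thing is `c1ccc([CH:9]=[N+:7]=[N-:2])cc1.NC(=O)[CH:6]=[CH2:1]>>NC(=O)[C@@H:6]1[C@H:9](c2ccccc2)[N:7]=[N:2][CH2:1]1`. Two bonds form: C9-C6 is a new bond between the two substituted carbons, and N2-C1 is a new bond from the end nitrogen to the methylene carbon. Inside the fragments, C9-N7 drops to a single bond and C6-C1 drops to a single bond. The product `NC(=O)[C@H]1CN=N[C@H]1c1ccccc1` keeps a double bond between the two nitrogens, and phenyl and amide end up on neighbouring ring carbons. In the calculated transition state, the amide carbonyl group is s-trans to the reacting C6-C1 double bond.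

Questions I want answered by walking the path from the reactant end to the product end. Where does the transition state lie along the stretch in which the bonds change? Do the bond changes come in one go or in separate stages? How long are the two new contacts at a point on the way up and at a point on the way down? How high is the barrier?

Conventions, so I do not trip over them later: bond orders are Wiberg bond orders in the IAO basis and charges are IAO charges. Also, what follows is electronic energy at B3LYP-D3(BJ)/def2-SVP in the gas phase wherever nothing else is named, with each barrier counted from the complex of the two partners.

Start on the reactant side and look at the two gaps that have to close, carbon to carbon and nitrogen to carbon. In the calculation, 27% into the stretch of the path in which the bonds change, the electronic energy at B3LYP-D3(BJ)/def2-SVP in the gas phase stands at 12.9 kcal/mol above the complex of the two partners; C9-C6 is 2.49 Å long (bond order 0.14), N2-C1 is 2.34 Å long (0.18).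

Next thing to locate is the top of the profile. On that, the transition state lies at 45% of the stretch of the path in which the bonds change. As for its character, judged by how far the bond changes have come, the transition state is early.

Then the question of stages. The computed path settles it: along the path the bonds change in one stage. For each new bond there is a halfway mark to note down: C9-C6 is half changed at 57% of the stretch of the path in which the bonds change, and N2-C1 is half changed at 53% of that stretch.

Now go past the top and look at the same two contacts again, on the product side. Here 73% into the stretch of the path in which the bonds change, the electronic energy at B3LYP-D3(BJ)/def2-SVP in the gas phase stands at 6.0 kcal/mol above the complex of the two partners; C9-C6 is 1.98 Å long (bond order 0.67), N2-C1 is 1.81 Å long (0.75).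

Last, the height. The path's own level gives a barrier in electronic energy above the complex of the two partners at B3LYP-D3(BJ)/def2-SVP in the gas phase that comes to 16.1 kcal/mol. A single-point energy on the same geometries yields a barrier in electronic energy above the complex of the two partners at ωB97M-V/def2-TZVP//B3LYP-D3(BJ)/def2-SVP in the gas phase that comes to 18.3 kcal/mol.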